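`C[c:5]1o[c:9](C)[cH:7][cH:2]1.CC(=O)OC[CH:4]=[O:3]`

How high is the barrier of this step, and how much does that number depend on the level of theory?

Look at the ring of atoms in which the bonds change: at the saddle point it holds six atoms, C5, C2, C7, C9, O3 and C4, and this transition state is endo. Here is the reaction as drawn: `C[c:5]1o[c:9](C)[cH:7][cH:2]1.CC(=O)OC[CH:4]=[O:3]>>CC(=O)OC[C@H:4]1[C@:5]2(C)O[C@@:9](C)([CH:7]=[CH:2]2)[O:3]1`.

As drawn, from left to right, this step is a hetero-Diels-Alder reaction of a diene with a heterodienophile.

Read the left side with care. One molecule is a five-membered ring with one oxygen. C5 and C9 stand on either side of that oxygen, each with a methyl group, and C2 and C7 are the two ring carbons that carry hydrogen. The other molecule is an aldehyde: C4 is its carbon, O3 is its oxygen, and C4 also carries the acetoxymethyl group.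

Now read across to the right side. Two new bonds form, C5-C4 and C9-O3. C2-C7 rises to a double bond. C5-C2 drops to a single bond, C7-C9 drops to a single bond, and C4-O3 drops to a single bond.

The saddle point and the minima on both sides were optimised at B3LYP-D3(BJ)/def2-SVP in the gas phase. Every other level is a single point on those geometries. That leaves three questions. How high is the barrier at the geometry's own level? What do the other levels give for this same saddle point? And how far does each of them stand from the geometry's own level?

For the energies, the level is B3LYP-D3(BJ)/def2-SVP in the gas phase, the energies are given in electronic energy and a barrier is counted from the separated molecules, unless something else is named. The step has a barrier of 18.5 kcal/mol in electronic energy above the separated molecules at B3LYP-D3(BJ)/def2-SVP in the gas phase.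

Now the single points. Two of them change the basis set alone. The calculation gives one of these a barrier of 17.4 kcal/mol in electronic energy above the separated molecules at B3LYP-D3(BJ)/6-31G(d)//B3LYP-D3(BJ)/def2-SVP in the gas phase. The other one has a barrier of 22.0 kcal/mol in electronic energy above the separated molecules at B3LYP-D3(BJ)/def2-TZVP//B3LYP-D3(BJ)/def2-SVP in the gas phase. The third single point changes the functional as well as the basis set. There the step has a barrier of 19.6 kcal/mol in electronic energy above the separated molecules at ωB97M-V/def2-TZVP//B3LYP-D3(BJ)/def2-SVP in the gas phase.

Now compare the product with the two separated reactants. The geometry's own level has a reaction energy that comes to 1.6 kcal/mol in electronic energy between the separate, relaxed molecules of the two sides at B3LYP-D3(BJ)/def2-SVP in the gas phase. Taking the single points in the same sequence, we meet a reaction energy that comes to 0.0 kcal/mol in electronic energy between the separate, relaxed molecules of the two sides at B3LYP-D3(BJ)/6-31G(d)//B3LYP-D3(BJ)/def2-SVP in the gas phase. Next stands a reaction energy that comes to 6.5 kcal/mol in electronic energy between the separate, relaxed molecules of the two sides at B3LYP-D3(BJ)/def2-TZVP//B3LYP-D3(BJ)/def2-SVP in the gas phase. The third single point has a reaction energy that comes to -2.8 kcal/mol in electronic energy between the separate, relaxed molecules of the two sides at ωB97M-V/def2-TZVP//B3LYP-D3(BJ)/def2-SVP in the gas phase.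

That brings us to your second question, the differences in the barrier, taken in the same sequence of levels.

With B3LYP-D3(BJ)/def2-SVP as the reference, B3LYP-D3(BJ)/6-31G(d)//B3LYP-D3(BJ)/def2-SVP gives a barrier, counted from the separated molecules, that is 1.1 kcal/mol lower, in electronic energy in the gas phase. Next, with B3LYP-D3(BJ)/def2-SVP as the reference, B3LYP-D3(BJ)/def2-TZVP//B3LYP-D3(BJ)/def2-SVP gives a barrier, counted from the separated molecules, that is 3.5 kcal/mol higher, in electronic energy in the gas phase. And for the third single point, with B3LYP-D3(BJ)/def2-SVP as the reference, ωB97M-V/def2-TZVP//B3LYP-D3(BJ)/def2-SVP gives a barrier, counted from the separated molecules, that is 1.1 kcal/mol higher, in electronic energy in the gas phase.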